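Look at what sits on the reacting atoms in `Br[C:2]#[N+:1][O-:5].CC(=O)O[CH:4]=[C:9](C)C>>CC(=O)O[C@@H:4]1[O:5][N:1]=[C:2](Br)[C:9]1(C)C`. Start with the small partner, `Br[C:2]#[N+:1][O-:5]`. Its chain runs from the bromine through C2 and N1 to O5. C2 carries the bromine and is joined to N1 by a triple bond, N1 bears the formal plus charge and O5 bears the formal minus charge. Now the other partner, `CC(=O)O[CH:4]=[C:9](C)C`. What sits on its double bond? C4 carries one hydrogen and the oxygen of an acetate ester group, and C9 carries two methyl groups and no hydrogen. The two ends of that double bond are plainly different, and the drawn product tells you how they are used.

Which atom goes to which? Read it off `CC(=O)O[C@@H:4]1[O:5][N:1]=[C:2](Br)[C:9]1(C)C`. C2 is bonded to C9, and O5 is bonded to C4. The carbon with the bromine now stands next to the carbon with the two methyl groups, and the carbon with the ester group now holds O5. What does that do to the skeleton? C2, N1, O5, C4 and C9 make up a ring of five atoms in the product, and the formal charges on N1 and O5 are gone.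

Count the changes at the carbons. C2-C9 forms, O5-C4 forms, and C9-C4 drops to a single bond. C9 now has four bonds to carbon: C2, C4 and the two methyl groups. C4 carries four different groups: a hydrogen, the ester oxygen, O5 and C9. The bromine stays on C2 and the ester group stays on C4. At the saddle point the reacting atoms form a ring of five atoms.

How high is the barrier for this step? Each number in a solvent rests on single points at the gas-phase geometries, in electronic energy at B3LYP-D3(BJ)/def2-SVP, and is set against the gas phase; the barrier is counted from the complex of the two partners; up to 0.5 kcal/mol counts as about the same. For this saddle point the calculation gives a barrier of 14.0 kcal/mol in the gas phase. For acetonitrile, the conductor-like model raises the barrier by 0.3 kcal/mol; SMD lowers it by 0.5 kcal/mol: both count as about the same as in the gas phase. For toluene, the conductor-like model raises the barrier by 0.2 kcal/mol; SMD lowers it by 0.2 kcal/mol: both count as about the same as in the gas phase. Between the two solvents in the conductor-like model the barrier differs by 0.1 kcal/mol, which counts as about the same. By charge is meant the IAO charge. The labelled atoms are C2, N1 and O5 of the bromine-bearing partner and C4 and C9 of the double bond in the other partner, and at them C2-C9 and O5-C4 form, C9-C4 drops to a single bond and C2-N1 goes from a triple bond to a double bond. Signs aside, the labelled atoms bear 0.15 e less charge at the transition state than at the reactant end of the path. Take 100 steps computed alike whose labelled atoms bear over 0.10 e less charge, signs aside, at the transition state: acetonitrile in the conductor-like model lowers the barrier in 31 of them, leaves it about the same in 36 and raises it in 33; this step is among the 36 with about the same barrier; in SMD acetonitrile leaves this step's barrier about the same.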